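On seeing the structures, the forecaster pictured a group transfer through a cyclic arrangement of the reacting atoms. What has to happen can be read off the drawing. Partner A is `C#[C:2][CH:9]([NH2:10])C=C`, which bears C2, H10, C9 and N10, and partner B is `[NH2:6][CH:7]=[O:5]`, which bears O5, N6 and C7. The whole step is `[O:5]=[CH:7][NH2:6].C#[C:2][CH:9](C=C)[NH2:10]>>[H]/[N:10]=[CH:9]/C=C.C#[C:2][CH:7]([OH:5])[NH2:6]`. C7-C2 forms and O5-H10 forms, while C2-C9 breaks and H10-N10 breaks. The products are `[H]/N=C/C=C` and `C#CC(N)O`.

What did the forecaster make of the cost? The forecaster reasoned that a migrating carbon fragment should be harder to move than a hydrogen, since that carbon would have to be partly bonded to both of its partners at once. It reasoned that the ethynyl unit would be stiff, yet that an alkynyl group should be a good carbon migrating group. The forecaster thought the vinyl group would help the cleavage by conjugating with the new imine. The amino group on the carbonyl carbon was expected to work against the new carbon-carbon bond. From all this the forecaster expected a high barrier. On the geometry, the forecaster expected the breaking carbon-carbon bond to be stretched well beyond its normal length. The bond from nitrogen to hydrogen should be stretched only modestly, the forecaster argued, because proton motion would trail the reorganisation of the heavy atoms. With the carbon transfer partway through and the proton partly moved, the transition state was guessed to be central.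

Now to what has to be known, item by item. Where does the breaking carbon-carbon bond begin, and where does it stand at the saddle point? The optimised structures show C2-C9 measuring 1.48 Å at the reactant end of the path and C2-C9 measuring 2.12 Å at the transition state. On this length: the forecast of 2.25 Å for C2-C9 is 0.13 Å longer than the calculated value and counts as a hit. And the proton's old bond? It goes from H10-N10 measuring 1.03 Å at the reactant end of the path to H10-N10 measuring 1.09 Å at the transition state. The forecast of 1.28 Å for H10-N10 is 0.19 Å longer than the calculated value. The two new bonds complete the geometry, with C7-C2 measuring 1.84 Å and O5-H10 measuring 1.46 Å.

Lengths alone do not say how far a bond has changed, and a second yardstick is needed; the bond orders are of Wiberg's kind, in the IAO basis and the charges are IAO charges, at B3LYP-D3(BJ)/def2-SVP. By that yardstick, C2-C9 has covered 67% of the way to its product bond order at the transition state, and C7-C2 has covered 59% of the way to its product bond order. For the proton, H10-N10 has covered 26% of the way to its product bond order, and O5-H10 has covered 24% of the way to its product bond order. How do carbon and proton compare in time? Along the path C2-C9 changes before H10-N10, and along the path C7-C2 changes before H10-N10. Is there a pause between them? Along the path the bonds change in one stage. Averaging is the remaining question: the four forming and breaking bonds have made 44% of their change in bond order on average at the transition state. As to where the saddle point sits, the blind forecast that the transition state would be central holds: this is a central transition state.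

Does charge move between the molecules? In the calculation, partner A has given up 0.24 e of charge at the transition state.

How high is the climb? A convention must be fixed before any energy is quoted: the level is ωB97M-V/def2-TZVP//B3LYP-D3(BJ)/def2-SVP in the gas phase and the energies are given in electronic energy, unless something else is named; a barrier is counted from the complex of the two partners. What does each molecule pay to reach its shape at the saddle point? The electronic distortion energy of partner B at B3LYP-D3(BJ)/def2-SVP in the gas phase, 26.6 kcal/mol, is smaller than that of partner A, 54.9 kcal/mol. The bookkeeping from the separated molecules is this: the 54.9 kcal/mol of electronic energy to distort partner A, the 26.6 kcal/mol of electronic energy to distort partner B and the electronic interaction energy of -28.5 kcal/mol between them add up to the barrier of 53.0 kcal/mol in electronic energy above the separated molecules at B3LYP-D3(BJ)/def2-SVP in the gas phase. The far end of the path is reached with a reaction energy of 21.8 kcal/mol in electronic energy between the minima at the two ends of the path at ωB97M-V/def2-TZVP//B3LYP-D3(BJ)/def2-SVP in the gas phase. Does the choice of functional matter for the height? One alternative yields a barrier of 67.1 kcal/mol in electronic energy above the complex of the two partners at M06-2X/def2-TZVP//B3LYP-D3(BJ)/def2-SVP in the gas phase. The reference value is a barrier of 68.8 kcal/mol in electronic energy above the complex of the two partners at ωB97M-V/def2-TZVP//B3LYP-D3(BJ)/def2-SVP in the gas phase. For the height, the blind forecast of 46.0 kcal/mol for the barrier in electronic energy above the complex of the two partners at ωB97M-V/def2-TZVP//B3LYP-D3(BJ)/def2-SVP in the gas phase lies 22.8 kcal/mol under the calculated value.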